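`C/[CH:9]=[N+:6](/C)[O-:8].CCC[C:7]#[N:3]>>CCC[C:7]1=[N:3][C@@H:9](C)[N:6](C)[O:8]1`

`C=C/[CH:9]=[N+:6](/C)[O-:8].CCC[C:7]#[N:3]>>C=C[C@@H:9]1[N:6](C)[O:8][C:7](CCC)=[N:3]1`

As drawn, from left to right, either reaction is a 1,3-dipolar cycloaddition of a nitrone to a cyano group.

In both the methyl member and the vinyl member, the nitrone meets the same partner: a cyano group, with C7 triply bonded to N3, and a straight propyl chain on C7. The two nitrones also share one core. C9 is double-bonded to N6, N6 carries a methyl group and a formal positive charge, and O8 on N6 carries a formal negative charge. Two bonds form in either reaction: C9-N3 and O8-C7. As drawn, no bond breaks outright; C9-N6 drops to a single bond, and N3-C7 stands as a double bond in the product. The one group that is changed sits on C9, an atom that gains a bond: it is a methyl group in the methyl member and a vinyl group in the vinyl member. The carbon-carbon double bond of the vinyl group is drawn unchanged in the product. Each product holds a five-membered ring. Its atoms run from O8 through C7, N3, C9 and N6 back to O8, with the propyl chain on C7, the methyl group on N6 and the varied group on C9, a stereocentre in both drawings. Neither product carries formal charges.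

For either member a barrier is the height above the separated molecules; two barriers that lie 1.0 kcal/mol or less apart count as too close to call; the level B3LYP-D3(BJ)/def2-SVP and the gas phase hold for every barrier here; the geometries come from B3LYP-D3(BJ)/def2-SVP for both kinds of energy, the harmonic frequencies from the same level; for the free energies every molecule counts as an ideal gas at 1 atm and 298.15 K; from two separated molecules a barrier in free energy also counts the free motion that is lost when the two move as one at the saddle point, which the electronic energy leaves out.

The methyl member's barrier stands at 10.0 kcal/mol and the vinyl member's at 14.3 kcal/mol in electronic energy; between the two lies a gap of 4.3 kcal/mol, the methyl member being the lower.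

In free energy the barrier is 24.6 kcal/mol for the methyl member and 27.9 kcal/mol for the vinyl member, a gap of 3.3 kcal/mol with the methyl member as the lower.

The methyl member's barrier moves by +14.6 kcal/mol from electronic energy to free energy, the vinyl member's by +13.6 kcal/mol: the gap (the vinyl member's barrier less the methyl member's) goes from +4.3 kcal/mol to +3.3 kcal/mol and so moves by 1.0 kcal/mol.

For the 36 pairs counted in this class, which 31 reactions make up, the same change of the kind of energy moves a barrier by 14.0 kcal/mol in the median and a pair's gap by 0.3 kcal/mol, sizes without sign; eight of ten gaps move by 0.6 kcal/mol or less; the order that is called in electronic energy, in 26 pairs, stands in free energy in 25, is turned round in none and is too close to call in 1; the count holds this pair too.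

For a further pair of this class, the gap in free energy is usually found within 0.6 kcal/mol of the gap in electronic energy; a single barrier is another matter: its median move, 14.0 kcal/mol, is at least twice the gap's, 0.3 kcal/mol; these numbers are on the change of the kind of energy alone, not on how true the harmonic treatment is.

This pair's gap moves by 1.0 kcal/mol, beyond the 0.6 kcal/mol that eight of ten keep; and the order stands: the lower barrier is the methyl member's in electronic energy and in free energy.

How often such an estimate holds was counted on some computed cases of the class; for further cases it may hold less often.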